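Question: which bonds change in `O=[C:4]1[CH2:9][C@H:2](c2ncco2)[O:1]1>>O=[C:4]=[O:1].c1coc([CH:2]=[CH2:9])n1`, and how high is the barrier of this step?

The reactant holds a four-membered ring. Its atoms are O1, C2, C9 and C4, in that order around the ring, with C4 closing back onto O1. C4 is the carbonyl carbon of the ring, so it bears an exocyclic oxygen in addition to its bonds to O1 and C9. C2 is bonded to O1 and carries one hydrogen and the oxazole ring, joined through the oxazole carbon that lies between nitrogen and oxygen. C9 is an unsubstituted methylene group that links C2 to C4. C2 is also the one stereocentre drawn in `O=C1C[C@H](c2ncco2)O1`.

Across the arrow stand `O=[C:4]=[O:1]` and `[CH2:9]=[CH:2]c1ncco1`. Carbon dioxide contains C4, and its two oxygens are the carbonyl oxygen and O1. The vinyl product contains C2 and C9, with the oxazole ring still attached to C2. C2 keeps its one hydrogen and C9 keeps its two, so no hydrogen changes its atom. The four-membered ring therefore splits into two pairs of atoms, O1 with C4 and C2 with C9, and two ring bonds must go. C9-C4 breaks, and C2-O1 breaks. The other two ring bonds stay: C9-C2 rises to a double bond, and O1-C4 rises to a double bond. The oxazole ring stands unchanged on both sides of the arrow, and C2 is no stereocentre in the vinyl product.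

That leaves the height of the barrier to this reorganisation of the ring.

Energies are electronic, at B3LYP-D3(BJ)/def2-SVP; the barrier is counted from the minimum at the reactant end of the path; each number in a solvent rests on single points at the gas-phase geometries and is set against the gas phase; 0.5 kcal/mol or less counts as about the same.

For this step the calculation finds a barrier of 32.4 kcal/mol in the gas phase.

In the conductor-like model acetonitrile lowers the barrier by 4.6 kcal/mol and toluene lowers it by 2.3 kcal/mol.

In SMD acetonitrile lowers the barrier by 3.9 kcal/mol and toluene lowers it by 1.8 kcal/mol.

The two continuum models part most for acetonitrile: SMD gives a barrier 0.7 kcal/mol higher than the conductor-like model.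

By charge is meant the IAO charge.

The labelled atoms are the four ring atoms O1, C2, C4 and C9 as drawn: C9-C4 and C2-O1 break at them, and C9-C2 and O1-C4 rise to double bonds.

The labelled atoms bear 0.21 e more charge, whatever its sign, at the transition state than at the reactant end of the path.

Take 100 steps computed alike whose labelled atoms bear over 0.10 e more charge, signs aside, at the transition state: acetonitrile in the conductor-like model lowers the barrier in 64 of them, leaves it about the same in 20 and raises it in 16; this step is among the 64 with the lower barrier; in SMD acetonitrile lowers this step's barrier. B3LYP-D3(BJ)/def2-SVP puts this step's gas-phase barrier too low: on the same geometries ωB97M-V/def2-TZVP gives 41.4 kcal/mol.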